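`CC(C)(C)OC(=O)[CH:5]=[N+:1]=[N-:6].FC(F)(F)C[C:8]#[CH:9]`

Let's start with a ring of five atoms, C5, N1, N6, C9 and C8: these are the reacting atoms at the saddle point of this step, `CC(C)(C)OC(=O)[CH:5]=[N+:1]=[N-:6].FC(F)(F)C[C:8]#[CH:9]>>CC(C)(C)OC(=O)[C@H:5]1[N:1]=[N:6][CH:9]=[C:8]1CC(F)(F)F`. The step drawn here, read from left to right, is a 1,3-dipolar cycloaddition of a diazo compound to an alkyne.

What can you read off the drawing? On the left, C5 carries a hydrogen and the tert-butyl ester group and is joined to N1, and N1 is joined to the terminal N6. In the other molecule, C8 carries a methylene with a trifluoromethyl group, and C9 carries the hydrogen. Which bonds are new? C5-C8 forms, and N6-C9 forms. C5-N1 drops to a single bond. C8-C9 is drawn triple on the left and double on the right. In the product, the ester group stands on C5 and the methylene stands on C8.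

Now to the calculation. The saddle point and the minima on both sides were optimised at B3LYP-D3(BJ)/def2-SVP in the gas phase. That is the geometry's own level, and every other level you will meet here is a single point on those geometries. The ester carbonyl on C5 is s-trans at the saddle point. Two questions are open. How high is the barrier at each level? And how far does each number lie from the one at the geometry's own level?

Energies are given in electronic energy at B3LYP-D3(BJ)/def2-SVP in the gas phase and a barrier is counted from the separated molecules, unless something else is named. The calculation yields a 12.4 kcal/mol barrier at B3LYP-D3(BJ)/def2-SVP in the gas phase, in electronic energy, above the separated molecules. And the reaction as a whole? Here you have a reaction energy of -49.1 kcal/mol at B3LYP-D3(BJ)/def2-SVP in the gas phase, in electronic energy, between the separate, relaxed molecules of the two sides.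

Now the other levels, one functional after another. Begin with B3LYP/6-31G(d). This single point yields a 19.5 kcal/mol barrier at B3LYP/6-31G(d)//B3LYP-D3(BJ)/def2-SVP in the gas phase, in electronic energy, above the separated molecules. For the reaction as a whole it yields a reaction energy of -45.7 kcal/mol at B3LYP/6-31G(d)//B3LYP-D3(BJ)/def2-SVP in the gas phase, in electronic energy, between the separate, relaxed molecules of the two sides. How large is the shift? Set against B3LYP-D3(BJ)/def2-SVP, B3LYP/6-31G(d)//B3LYP-D3(BJ)/def2-SVP raises the barrier, counted from the separated molecules, by 7.1 kcal/mol; both barriers are in electronic energy in the gas phase.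

Change the functional and you come to M06-2X/6-311+G(d,p). Here you read a 17.8 kcal/mol barrier at M06-2X/6-311+G(d,p)//B3LYP-D3(BJ)/def2-SVP in the gas phase, in electronic energy, above the separated molecules. The reaction itself comes with a reaction energy of -48.0 kcal/mol at M06-2X/6-311+G(d,p)//B3LYP-D3(BJ)/def2-SVP in the gas phase, in electronic energy, between the separate, relaxed molecules of the two sides. What is the shift this time? Set against B3LYP-D3(BJ)/def2-SVP, M06-2X/6-311+G(d,p)//B3LYP-D3(BJ)/def2-SVP raises the barrier, counted from the separated molecules, by 5.4 kcal/mol; both barriers are in electronic energy in the gas phase.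

Now keep that functional and change the basis set, which brings you to M06-2X/def2-TZVP. You get a 20.2 kcal/mol barrier at M06-2X/def2-TZVP//B3LYP-D3(BJ)/def2-SVP in the gas phase, in electronic energy, above the separated molecules. Beside it stands a reaction energy of -45.0 kcal/mol at M06-2X/def2-TZVP//B3LYP-D3(BJ)/def2-SVP in the gas phase, in electronic energy, between the separate, relaxed molecules of the two sides. And the shift? Set against B3LYP-D3(BJ)/def2-SVP, M06-2X/def2-TZVP//B3LYP-D3(BJ)/def2-SVP raises the barrier, counted from the separated molecules, by 7.8 kcal/mol; both barriers are in electronic energy in the gas phase.

A third functional comes with ωB97X-D/def2-TZVP. Its single point yields a 20.4 kcal/mol barrier at ωB97X-D/def2-TZVP//B3LYP-D3(BJ)/def2-SVP in the gas phase, in electronic energy, above the separated molecules. For the reaction you find a reaction energy of -48.8 kcal/mol at ωB97X-D/def2-TZVP//B3LYP-D3(BJ)/def2-SVP in the gas phase, in electronic energy, between the separate, relaxed molecules of the two sides. What remains is the shift for this level. Set against B3LYP-D3(BJ)/def2-SVP, ωB97X-D/def2-TZVP//B3LYP-D3(BJ)/def2-SVP raises the barrier, counted from the separated molecules, by 8.0 kcal/mol; both barriers are in electronic energy in the gas phase.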